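The question is this: for the step `C[C:7]1=[C:6](Oc2ccccc2)[C:3](=O)[C:9](=[O:1])[N:2]1C>>C/[C:7]([C:6](Oc1ccccc1)=[C:3]=O)=[N:2]\C.[C-:9]#[O+:1]`, how high is the barrier, how long are N2-C9 and C9-C3 at the transition state, and where on the path does that transition state lie?

Seeing two carbonyl carbons joined in the ring, the forecaster reasoned that C9-C3 should be weak and should stretch readily.

As drawn, from left to right, this step is a loss of carbon monoxide from a pyrrole-2,3-dione to an imidoylketene.

The reactant is `C[C:7]1=[C:6](Oc2ccccc2)[C:3](=O)[C:9](=[O:1])[N:2]1C`. Its ring is five-membered. That ring runs through N2, C7, C6, C3 and C9. C9 carries O1 and is bonded to N2 and to C3, while C3 carries a carbonyl oxygen of its own. C6 carries the phenoxy group, C7 carries a methyl group, and N2 carries another methyl group. C6 and C7 are joined by the double bond of the ring. Two bonds break, N2-C9 and C9-C3, and C9 leaves with O1. The small product is `[C-]#[O+]`. The structure left behind is `C/[N:2]=[C:7](\C)[C:6](=[C:3]=O)Oc1ccccc1`, which has no ring apart from the phenyl group. In that open chain N2-C7 rises to a double bond, C3-C6 rises to a double bond, and C6-C7 drops to a single bond, while in the carbon monoxide C9-O1 rises to a triple bond.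

The forecaster reasoned that N2-C9 should resist stretching because delocalization of the nitrogen lone pair into the carbonyl at C9 would strengthen it. It reasoned that this bond should give way only once the lone pair could turn toward the forming imine at C7. The forecaster expected C9-C3 to be nearly broken at the transition state and N2-C9 to be only partly broken. As to the barrier, the forecaster thought that losing the delocalization of the ring should cost energy. The forecaster concluded that the transition state should lie in the middle of the path, because the ring would have opened while the imine and the ketene would still be incomplete.

For the energies, what follows is electronic energy at ωB97M-V/def2-TZVP on geometries from B3LYP-D3(BJ)/def2-SVP in the gas phase wherever nothing else is named, with each barrier counted from the reactant at its lowest located minimum. For the whole step the calculation gives a reaction energy in electronic energy between the separate, relaxed molecules of the two sides at ωB97M-V/def2-TZVP//B3LYP-D3(BJ)/def2-SVP in the gas phase that comes to 37.1 kcal/mol. The climb to the saddle point comes out as a 47.4 kcal/mol barrier in electronic energy above the reactant at its lowest located minimum at ωB97M-V/def2-TZVP//B3LYP-D3(BJ)/def2-SVP in the gas phase. The blind forecast of 38.0 kcal/mol for the barrier in electronic energy above the reactant at its lowest located minimum at ωB97M-V/def2-TZVP//B3LYP-D3(BJ)/def2-SVP in the gas phase was 9.4 kcal/mol too low.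

The optimised structure at the top of that climb has a single imaginary frequency of 180i cm-1, and the path has a single stage. On the nitrogen side the path begins with N2-C9 at 1.39 Å at the reactant end of the path and arrives at N2-C9 at 2.18 Å at the transition state. The forecast of 1.62 Å for N2-C9 was 0.56 Å too short. The bond to C3 starts from C9-C3 at 1.57 Å at the reactant end of the path and reaches C9-C3 at 2.39 Å at the transition state. The forecast of 2.15 Å for C9-C3 was 0.24 Å too short. In the motion across the saddle point, N2-C9 makes up 42% of the stretching of the two breaking bonds in the imaginary mode, and C9-C3 makes up 58% of the stretching of the two breaking bonds in the imaginary mode.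

For the electronic structure, the charges are IAO charges and the bond orders are of Wiberg's kind, in the IAO basis, at B3LYP-D3(BJ)/def2-SVP. The bond order of N2-C9 at the transition state, 0.27, is larger than that of C9-C3, 0.17. Around the rest of the frame the structure carries an N2-C7 bond order of 1.73 at the transition state, a C3-C6 bond order of 1.48 and a C6-C7 bond order of 1.10. The departing carbon monoxide has a C9-O1 bond order of 2.36. On the charges, the path takes C9 with a charge of 0.38 e at the reactant end of the path to C9 with a charge of 0.16 e at the transition state. The same stretch of path takes N2 with a charge of -0.17 e at the reactant end of the path to N2 with a charge of -0.25 e at the transition state. On the ketene side it takes C3 with a charge of 0.28 e at the reactant end of the path to C3 with a charge of 0.43 e at the transition state.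

How far have the two breaking bonds come? N2-C9 stands at 79% of its change in bond order, and C9-C3 stands at 80% of its change in bond order. On average the two breaking bonds stand at 80% of their change in bond order. The blind forecast that the transition state would be central does not hold: the transition state is late.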